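Two methoxy groups, a methyl group and a ketone carbonyl all sit on one small ring, right on the atoms that react: `CO[C:7]1=[C:9](OC)[C@@H:2](C)[C:6]1=O>>CO[C:7](/[C:9](OC)=[CH:2]\C)=[C:6]=O`. As a synthetic chemist, I start by walking around the ring on the left. It has four carbons: C6, C7, C9 and C2. C6 is the carbonyl carbon. C7 is bonded to C6 and carries a methoxy group, and C9 carries the other methoxy group. C7 and C9 share the ring double bond. C2 is the one ring carbon with a hydrogen on it; it also bears the methyl group and is drawn as a stereocentre. It is bonded to C9 on one side and to the carbonyl carbon C6 on the other.

Now the right side of the arrow. The ring is gone, and the same four carbons form an open chain running C6, C7, C9, C2, with the methyl group on the end. C6 keeps its oxygen and is now the middle carbon of a ketene. Both methoxy groups stay on their carbons, and the methyl group stays on C2, which is no longer drawn as a stereocentre.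

Comparing the drawings gives the bond changes. C6-C2 breaks, and no new bond forms between atoms that were apart. C6-C7 rises to a double bond. C9-C2 rises to a double bond. C7-C9 drops to a single bond. The reactant is drawn with two double bonds and the product with three. No atom is added or removed, so one molecule simply opens into its isomer. The question for the chemist is how high the barrier to this ring opening is.

Each number in a solvent rests on single points at the gas-phase geometries, in electronic energy at B3LYP-D3(BJ)/def2-SVP, and is set against the gas phase; the barrier is counted from the minimum at the reactant end of the path; up to 0.5 kcal/mol counts as about the same. For this ring opening, the calculation arrives at a barrier of 30.2 kcal/mol in the gas phase. Acetonitrile raises the barrier by 1.3 kcal/mol in the conductor-like model and raises it by 1.5 kcal/mol in SMD. Toluene raises the barrier by 0.7 kcal/mol in the conductor-like model and raises it by 1.1 kcal/mol in SMD. In the conductor-like model the barrier comes out 0.6 kcal/mol higher in acetonitrile than in toluene. The charges are IAO charges. The labelled atoms are the carbonyl carbon C6, the methoxy-bearing carbons C7 and C9, and the methyl-bearing carbon C2; at them C6-C2 breaks, C6-C7 and C9-C2 each rise to a double bond, and C7-C9 drops to a single bond. At the transition state the labelled atoms bear about as much charge, signs aside, as at the reactant end of the path. In every 100 steps computed alike whose labelled atoms bear about as much charge, signs aside, at the transition state, acetonitrile in the conductor-like model lowers the barrier in 51, raises it in 16 and leaves it about the same in 33: this step belongs to the 16 with the higher barrier; in SMD acetonitrile raises this step's barrier.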